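`[CH2:2]=[N+:3]=[N-:5].C[C:9](C1CC1)=[CH2:4]>>C[C@:9]1(C2CC2)[N:5]=[N:3][CH2:2][CH2:4]1`

`[CH2:2]=[N+:3]=[N-:5].C[C:9]([N+](=O)[O-])=[CH2:4]>>C[C@@:9]1([N+](=O)[O-])[N:5]=[N:3][CH2:2][CH2:4]1`

Taken from left to right as drawn, each of the two reactions is a 1,3-dipolar cycloaddition of a diazo compound to an alkene.

Both the cyclopropyl member and the nitro member start from the same diazo compound, a chain of C2, N3 and N5 with C2 as its methylene end, and from an alkene with a methylene end at C4 and a methyl group on C9. Each left-hand side holds these two separate molecules; each right-hand side holds one molecule, a five-membered ring of C2, N3, N5, C9 and C4. That ring has two new bonds, C2-C4 and N5-C9. C2-N3 drops to a single bond, and C4-C9 drops to a single bond. The formal charges on N3 and N5 are gone from the right-hand side. The one changed group stands on C9, an atom whose bonds change, on both sides of each reaction. In the cyclopropyl member a carbon of the three-membered ring is bonded to C9; in the nitro member the nitrogen of the nitro group is.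

Two reaction energies within 1.0 kcal/mol of each other are too close to call; otherwise the more negative one is named as the lower; the same structures, those optimised at B3LYP-D3(BJ)/def2-SVP, are used at both levels; gas phase and electronic energy are common to the four reaction energies; for both members the reaction energy is taken between the separate, relaxed molecules of the two sides, right-hand side less left-hand side. The reaction energies at B3LYP-D3(BJ)/def2-SVP are -35.1 kcal/mol (the cyclopropyl member) and -33.6 kcal/mol (the nitro member); the two differ by 1.5 kcal/mol, with the cyclopropyl member the lower. At B3LYP-D3(BJ)/def2-TZVP the reaction energy of the cyclopropyl member is -30.2 kcal/mol and that of the nitro member -29.2 kcal/mol; neither is named as the lower, since 1.0 kcal/mol is too close to call. Run the nitro member's reaction forwards and the cyclopropyl member's backwards, on paper: the energy of that exchange is the nitro member's reaction energy less the cyclopropyl member's. Putting B3LYP-D3(BJ)/def2-TZVP in place of B3LYP-D3(BJ)/def2-SVP shifts the cyclopropyl member's reaction energy by +4.9 kcal/mol and the nitro member's by +4.4 kcal/mol; the difference between the two changes by 0.5 kcal/mol, from +1.5 kcal/mol to +1.0 kcal/mol. The count for this class covers 134 pairs built from 154 reactions: by size, reaction energies shift by 4.3 kcal/mol in the median and differences change by 0.6 kcal/mol; eight in ten differences change by no more than 1.1 kcal/mol; 94 pairs can be ranked at B3LYP-D3(BJ)/def2-SVP, and at B3LYP-D3(BJ)/def2-TZVP the ranking is unchanged in 82, reversed in none and lost, as too close, in 12; this pair is one of the pairs counted for the class. Looking ahead to the next pair of this class, take the difference at B3LYP-D3(BJ)/def2-TZVP to be its value at B3LYP-D3(BJ)/def2-SVP: within 1.1 kcal/mol of that value eight times out of ten; in 82 of the 94 ranked pairs the lower member stays the same; single reaction energies are shifted at least twice as much, 4.3 kcal/mol against 0.6 kcal/mol in the median; the counts compare one setting with the other and give no verdict on either level. Carried over unchanged, this pair's difference would be off by 0.5 kcal/mol, within the 1.1 kcal/mol allowed; and a ranking is possible at B3LYP-D3(BJ)/def2-SVP (the cyclopropyl member lower) but not at B3LYP-D3(BJ)/def2-TZVP.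

How often such an estimate holds was counted on some computed cases of the class; for further cases it may hold less often.

With the geometries unchanged, a better level, ωB97M-V/def2-TZVP, gives reaction energies of -40.3 kcal/mol for the cyclopropyl member and -39.2 kcal/mol for the nitro member.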